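You asked what happens in this step: `[Pd+:3](<-[P:6](c1ccccc1-c1c(OC)cccc1OC)(C1CCCCC1)C1CCCCC1)(<-[OH:4][B-:1](O)(O)[c:2]1sccc1)[c:5]1c(n2c(n1)scc2)CO>>[Pd:3]([c:5]1nc2n(ccs2)c1CO)(<-[P:6](C1CCCCC1)(c1ccccc1-c1c(OC)cccc1OC)C1CCCCC1)(<-[OH:4][B:1](O)O)[c:2]1sccc1`. Pd3-C2 forms and C2-B1 breaks. The change drawn is a transmetalation from boron to palladium. Read the drawing atom by atom. Pd3 carries the fused imidazole-thiazole ring system through C5, with a hydroxymethyl group on the ring carbon beside C5, and it also holds P6 and O4. The phosphine is dimethoxybiphenylyl dicyclohexylphosphine, bound through P6. B1 carries three hydroxyl oxygens, O4 among them, and the thienyl ring through C2, and the drawing marks boron as an anion and palladium as a cation. At the start C2 is bound to B1 and already reaches the fourth site on Pd3. Structures and energies were obtained with the neural network potential OrbMol v2.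

The forecaster, given only this drawing, reasoned from charges and contacts. It took Pd3 for an electrophilic cationic centre carrying an aryl group that it mistook for electron-poor, though the fused imidazole-thiazole is pi-electron-rich, and it judged that the contact already made by C2 left little reorganisation to do. It held that the negatively charged, tetrahedral boron made its carbon bond long and strongly nucleophilic, and that the electron-rich thiophene carried partial positive charge well as its pi face slid toward the metal. It therefore predicted a modest barrier, spent mostly on C2 rotating from a pi-type contact into a sigma bond while B1 moved away. At the saddle point it pictured O4 staying bound as a tether in a compact ring of Pd3, O4, B1 and C2, at an early to middling position along the path. It saw the end as a neutral diaryl palladium holding boric acid weakly through O4, perhaps with extra hydrogen bonding to the hydroxymethyl group. With the gas-phase charge separation gone and a strong metal-carbon bond made, it called the step clearly downhill.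

Now compare that reasoning with the calculation, energy first. Barriers start from the starting form, in gas-phase electronic energy. The calculation places a saddle point 8.8 kcal/mol above the start. A single starting conformer underlies the barrier. The guess of 9.0 kcal/mol for the barrier was 0.2 kcal/mol too high. Counted from the start, the final form is 8.6 kcal/mol lower, and that leaves 17.4 kcal/mol for the reverse step. On end minus start the forecaster gave -20.0 kcal/mol, which is 11.4 kcal/mol too low.

Turn next to the two bonds in your question. Pd3-C2 passes from 2.33 Å through 2.14 Å in the transition structure to 2.03 Å. The forecast of 2.25 Å for the forming bond at the transition state was 0.11 Å too long. C2-B1 goes from 1.65 Å at the start to 2.02 Å at the saddle. On the breaking bond at the saddle point the forecaster offered 1.90 Å, which is 0.12 Å too short. At the transition state the four atoms on Pd3 pair off, C2 across from P6 and O4 across from C5. Now watch the tether through O4. At the start Pd3-O4 is 2.12 Å, at the transition state 2.13 Å. The angle C2-Pd3-O4 moves from 69° through 80° at the saddle to 88°. B1-O4 runs from 1.52 Å through 1.46 Å in the transition state to 1.38 Å. The potential approximates ωB97M-V with def2-TZVPD. Boron finishes the story, holding its three oxygens and the charge marks gone from the final drawing. At the start the total of the angles between the oxygens at B1 is 332°, at the transition state 343°, at the end 360°. Pd3 ends with C5, C2, P6 and O4 around it. No further arrangement of the groups round palladium was computed.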